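What has to be made and broken in `CC[C:1](/[CH:5]=[N:3]/c1ccc(C(=O)OC)cc1)=[N+:4]=[N-:2]>>CC[c:1]1[cH:5][n:3](-c2ccc(C(=O)OC)cc2)[n:2][n:4]1`? You make one bond, N3-N2, and you break none outright: every pair of atoms bonded in the reactant is still bonded in the product. The step drawn here, read from left to right, is a ring closure of an alpha-diazoimine to a 1,2,3-triazole.

Look at the reactant with me. C1 carries an ethyl group and is joined to C5 by a single bond. C1 is also double-bonded to N4, which bears the formal plus charge, and N4 is double-bonded to the terminal N2, which bears the formal minus charge: that is your diazo group. C5 carries one hydrogen and is double-bonded to N3. And what sits on N3? A benzene ring, with a methyl ester group at the para position. N3 and N2 are the two ends of the open chain.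

What is new in the product? The N3-N2 bond closes a five-membered ring of C1, C5, N3, N2 and N4, and the formal charges are gone. Draw that ring with localised bonds, and you see N3-C5 and C1-N4 each drop to a single bond and C5-C1 rise to a double bond. N3 now bears the benzene ring, C5 and N2.

On geometries from B3LYP-D3(BJ)/def2-SVP throughout: electronic energies in the gas phase, with barriers from the minimum at the reactant end of the path.

Between B3LYP-D3(BJ)/def2-SVP and ωB97M-V/def2-TZVP this step's barrier moves by +2.2 kcal/mol: from 7.0 kcal/mol to 9.2 kcal/mol.

Computed alike, 39 steps of its class show a median move of +2.3 kcal/mol; eight of ten of those steps lie between +2.0 kcal/mol and +2.3 kcal/mol: this step lies inside that span.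

Take what B3LYP-D3(BJ)/def2-SVP gives for the barrier of a next step computed alike, add the class's median, and the result estimates the ωB97M-V/def2-TZVP barrier within an allowance of 0.3 kcal/mol: in the class itself that held for eight of ten or more of the steps.

With nothing added this step's barriers at B3LYP-D3(BJ)/def2-SVP and at ωB97M-V/def2-TZVP lie 2.2 kcal/mol apart; the class's median added gives a sum of 9.3 kcal/mol, 0.1 kcal/mol away: within the allowance.

None of the 39 steps counted is this step.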